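The reaction as drawn is `Cc1cc2c(c(CO)c1CCO)C(=O)[C@@](C)([OH:2])C2=O.CC(C)[C:1](=O)[n+:4]1ccc(N2CCCC2)cc1.CC(C)C(=O)[O-:6]>>Cc1cc2c(c(CO)c1CCO)C(=O)[C@@](C)([O:2][C:1](=O)C(C)C)C2=O.CC(C)C(=O)[OH:6].c1c[n:4]ccc1N1CCCC1`. The drawing shows an acyl transfer from an acyl pyridinium ion to an alcohol, with a carboxylate taking the proton.

The substrate has a five-membered ring fused to a benzene ring, and the five-membered ring holds two ketone carbonyl groups. The carbon between these carbonyl groups bears a methyl group and the hydroxyl oxygen O2, which carries H2. The benzene ring also bears a methyl group, a hydroxymethyl group and a hydroxyethyl group. In the isobutyryl pyrrolidinopyridinium, the carbonyl carbon C1 is bonded to an isopropyl group and to the ring nitrogen N4, which bears the formal positive charge. A pyrrolidine ring stands on the carbon opposite N4. The isobutyrate bears the negative charge, and O6 is one of its oxygens. From the two sides of the arrow, O2-C1 and H2-O6 form, while C1-N4 and O2-H2 break. The products are an ester at O2, the neutral pyridine and the carboxylic acid.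

The forecaster was given the structures, the changing bonds, the method and what was asked, but no number. The forecaster pictured the reactants as a tightly bound ion pair in the gas phase. It reasoned that the carboxylate would give up part of that stabilisation in shifting towards the proton. The forecaster judged O2 to be a poor nucleophile because of its tertiary site and the two carbonyl groups beside it. Against this, the acyl pyridinium ion should act as a strong electrophile, and the carboxylate should act as a very strong base in the gas phase. The forecaster reasoned that these two strengths would offset part of the cost. For the transition state, the forecaster reasoned that the hydroxyl group would be fairly acidic for an alcohol and that the carboxylate would be strongly basic. The proton should therefore stand well towards O6, since alkoxide-like character on O2 should drive the addition. The forecaster thought that C1-N4 would be long and weak in the reactant because of the cationic ring. It expected this bond to stretch as C1 pyramidalised, since a tetrahedral carbon should expel the neutral pyridine easily.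

A neural network potential named OrbMol v2 gave both energies and geometries. The potential imitates ωB97M-V/def2-TZVPD. Electronic energies were corrected by a small network trained on similar steps at the potential's target DFT level. For the energies, the scale is gas-phase electronic energy, from the starting minimum; in that minimum the molecules form a single complex. The step as drawn has a -11.8 kcal/mol reaction energy from one end of the path to the other, where the products remain together as one complex. The climb to the transition state comes out as an activation barrier of 15.2 kcal/mol. The blind guess of 13.0 kcal/mol for the barrier turned out 2.2 kcal/mol too low. The barrier counts from a single conformer and arrangement of the partners, and a lower one is not ruled out.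

The geometries come next. The reactant has O2-H2 of length 1.00 Å at the reactant end, with C1-N4 at 1.47 Å at the path's reactant end. The product has O2-C1 at 1.36 Å at the end of the path, with an H2-O6 distance of 0.97 Å in the path's last minimum. The saddle point between them has O2-C1 measuring 2.03 Å at the saddle, with an O2-H2 separation of 1.49 Å at the saddle point. GFN2-xTB provided the Wiberg bond orders. The two bonds at O2 carry a bond order of 0.31 for O2-C1 at the transition state and a bond order of 0.16 for O2-H2. The bond between the proton and the carboxylate oxygen shows a bond order of 0.67 for H2-O6, with H2-O6 measuring 1.04 Å in the transition state. The forecast of 1.12 Å for H2-O6 lay 0.08 Å too long. The bond from the carbonyl carbon to the ring nitrogen shows a bond order of 0.83 for C1-N4, with a C1-N4 distance of 1.53 Å at the saddle. The guess of 1.72 Å for C1-N4 came out 0.19 Å too long. The electronic energies hold no zero-point energy, and a hydrogen moves in this step. Not drawn is a hydrogen bond at the start, from a hydroxyl hydrogen of the substrate that stays on its atom to O6. The path ends with the pyridine off the carbon, and a shallow adduct in between cannot be ruled out at the reference level.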